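The diene `FC(F)(F)/[CH:3]=[CH:2]/[CH:6]=[CH2:5]` carries a trifluoromethyl group on C3, at one end of its four-carbon chain, while C5 is a bare methylene end. The aldehyde `c1cncc(C[CH:9]=[O:4])c1` has a 3-pyridyl group on the methylene bonded to C9. The aldehyde `CN(C)C(=O)C[CH:9]=[O:4]` has a dimethylcarbamoyl group on that same methylene.

What has been changed? The two aldehydes differ in that group alone. It is attached to no atom that gains a bond, and one carbon lies between it and C9. The 3-pyridyl member is drawn as `FC(F)(F)/[CH:3]=[CH:2]/[CH:6]=[CH2:5].c1cncc(C[CH:9]=[O:4])c1>>FC(F)(F)[C@H:3]1[CH:2]=[CH:6][CH2:5][O:4][C@H:9]1Cc1cccnc1`. In both members C3-C9 forms, C5-O4 forms, C9-O4, C2-C3 and C5-C6 drop to single bonds, and C2-C6 rises to a double bond. A ring of six atoms closes.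

What should the varied group do to the barrier? The forecaster reasoned that the amide carbonyl on the methylene would draw density from the aldehyde carbonyl more effectively than the 3-pyridyl ring would. The forecaster argued that the flexible amide could turn its dipole toward the charge developing at C5 and that a pyridine ring would offer no such contact. The forecaster concluded that the dimethylcarbamoyl member would have the lower barrier and would lie below the other by a definite gap.

Energies are given in electronic energy at ωB97M-V/def2-TZVP//B3LYP-D3(BJ)/def2-SVP in the gas phase and a barrier is counted from the separated molecules, unless something else is named. Each member's transition state is the endo one; the exo paths are not compared here. On the order of the two members, the blind forecast that the dimethylcarbamoyl member would have the lower barrier does not hold: the barrier in electronic energy above the separated molecules at ωB97M-V/def2-TZVP//B3LYP-D3(BJ)/def2-SVP in the gas phase for the dimethylcarbamoyl member, 25.2 kcal/mol, is higher than that for the 3-pyridyl member, 22.4 kcal/mol. The blind forecast of 1.5 kcal/mol for the gap by which the dimethylcarbamoyl member would lie below the other, both barriers taken in electronic energy above the separated molecules at ωB97M-V/def2-TZVP//B3LYP-D3(BJ)/def2-SVP in the gas phase, came out 4.3 kcal/mol too large. From one member to the other, the barrier in electronic energy above the separated molecules at ωB97M-V/def2-TZVP//B3LYP-D3(BJ)/def2-SVP in the gas phase of the 3-pyridyl member lies 2.8 kcal/mol below that of the dimethylcarbamoyl member.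

What do the two transition states look like? C9 carries the methylene with the varied group. The next question is how C3-C9 and C5-O4 have progressed, and what charge sits on C3, C5, C9 and O4. The bond orders are of Wiberg's kind, in the IAO basis and the charges are IAO charges, at B3LYP-D3(BJ)/def2-SVP. The two members are about the same in the mean share of their change in bond order that the two forming bonds have made, the charge on C3, the charge on C5, the charge on C9, the charge on O4 and the synchronicity, all at the transition state. Along the path, the transition state is central in both members.

Where does each step end? The 3-pyridyl member closes to `FC(F)(F)[C@H]1C=CCO[C@H]1Cc1cccnc1`, and the dimethylcarbamoyl member closes to `CN(C)C(=O)C[C@H]1OCC=C[C@H]1C(F)(F)F`. For these two ring products, the reaction energy in electronic energy between the separate, relaxed molecules of the two sides at ωB97M-V/def2-TZVP//B3LYP-D3(BJ)/def2-SVP in the gas phase for the dimethylcarbamoyl member, -30.0 kcal/mol, is lower than that for the 3-pyridyl member, -28.2 kcal/mol.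

How does the pair look when the energies come from the method used for the geometries? The barrier in electronic energy above the separated molecules at B3LYP-D3(BJ)/def2-SVP in the gas phase for the 3-pyridyl member, 15.2 kcal/mol, is lower than that for the dimethylcarbamoyl member, 18.8 kcal/mol.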